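As drawn, `O=[C:6]=[CH:1]F` carries fluorine on C1 and `O=[C:6]=[CH:1]Br` carries bromine there, and each meets the aldehyde `C[CH:9]=[O:3]`. C1 is the terminal ketene carbon and C6 beside it is the central one. The halogen is the single difference between the two reactions, and it stands directly on an atom that gains a bond. Two bonds form: C1-C9 joins C1 to the aldehyde carbon, and C6-O3 joins the central ketene carbon to the aldehyde oxygen. A four-membered ring closes, as drawn in `C[C@H]1OC(=O)[C@@H]1F` and `C[C@H]1OC(=O)[C@@H]1Br`.

The forecaster pictured O3 reaching toward C6 with negative charge developing on C1. It reasoned that fluorine would be poor at accommodating that charge. It reasoned that bromine would spread the charge comfortably. It expected the inductive pull of fluorine to help the attack at C6. It judged that the effect at C1 would outweigh this pull. The forecaster concluded that the bromo member would have the lower barrier. It also guessed the size of the gap, expecting the two effects to partly cancel.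

The level is ωB97M-V/def2-TZVP//B3LYP-D3(BJ)/def2-SVP in the gas phase and the energies are given in electronic energy, unless something else is named; a barrier is counted from the separated molecules. The blind forecast that the bromo member would have the lower barrier does not hold: the barrier in electronic energy above the separated molecules at ωB97M-V/def2-TZVP//B3LYP-D3(BJ)/def2-SVP in the gas phase for the fluoro member, 11.7 kcal/mol, is lower than that for the bromo member, 18.3 kcal/mol. As to size, the blind forecast of 2.0 kcal/mol for the gap by which the bromo member would lie below the other, both barriers taken in electronic energy above the separated molecules at ωB97M-V/def2-TZVP//B3LYP-D3(BJ)/def2-SVP in the gas phase, came out 8.6 kcal/mol too large. In the calculation, the barrier in electronic energy above the separated molecules at ωB97M-V/def2-TZVP//B3LYP-D3(BJ)/def2-SVP in the gas phase of the bromo member lies 6.6 kcal/mol above that of the fluoro member.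

For the transition states themselves, bond orders are Wiberg bond orders in the IAO basis and charges are IAO charges, at B3LYP-D3(BJ)/def2-SVP. The atom to look at next is C1, which bears the halogen. The charge on C1 at the transition state of the fluoro member, -0.05 e, is more positive than that at the transition state of the bromo member, -0.40 e. At C6, the carbon that receives O3, the charge on C6 at the transition state of the fluoro member, 0.41 e, is more negative than that at the transition state of the bromo member, 0.44 e. The aldehyde's atoms come next: the two members are about the same in the charge on C9, the charge on O3 and the synchronicity, all at the transition state.

How far have C1-C9 and C6-O3 come at this point? The mean share of their change in bond order that the two forming bonds have made at the transition state of the bromo member, 38%, is larger than that at the transition state of the fluoro member, 32%, and the transition state is early in both members.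

Where the step ends, with the ring closed, the reaction energy in electronic energy between the separate, relaxed molecules of the two sides at ωB97M-V/def2-TZVP//B3LYP-D3(BJ)/def2-SVP in the gas phase for the bromo member, -36.6 kcal/mol, is higher than that for the fluoro member, -45.0 kcal/mol.

How far does the difference between the barriers hang on the level? The barrier in electronic energy above the separated molecules at B3LYP-D3(BJ)/def2-SVP in the gas phase for the fluoro member, 7.6 kcal/mol, is lower than that for the bromo member, 13.8 kcal/mol.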